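I start with what is drawn. The diene is `C=CC(=C)F`, with labels `F[C:2]([CH:3]=[CH2:7])=[CH2:6]`. Fluorine sits on C2, an inner carbon. The two ends, C6 and C7, are plain methylene groups. The partner is `O=C1[CH:1]=[CH:9]C(=O)C(F)=C1`, a six-membered ring with two carbonyl groups. C1 and C9 each carry one hydrogen, and each is bonded to a carbonyl carbon. The second fluorine sits on the other ring double bond, outside the reacting atoms.

Now the bonds. C7-C9 forms and C6-C1 forms. C3-C2 rises to a double bond. C7-C3 drops to a single bond, C2-C6 drops to a single bond, and C9-C1 drops to a single bond. The reacting atoms form a ring of six at the transition state, and the shape is exo. The product is `O=C1C=C(F)C(=O)[C@@H]2CC=C(F)C[C@H]12`.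

What would one expect for the barrier? The forecaster reasoned that two carbonyl groups beside the reacting double bond, and the distant fluorine, should make the quinone strongly electron-poor. It reasoned that the orbital gap would therefore be small. The forecaster judged the fluorine on the diene to be roughly neutral in its effect. It thought the exo approach should cost something extra.

And the reaction energy? The forecaster argued that trading two pi bonds for two sigma bonds should release much energy.

I need a convention before any number: the level is ωB97M-V/def2-TZVP//B3LYP-D3(BJ)/def2-SVP in the gas phase and the energies are given in electronic energy, unless something else is named; a barrier is counted from the separated molecules. For this saddle point I get a barrier of 17.1 kcal/mol in electronic energy above the separated molecules at ωB97M-V/def2-TZVP//B3LYP-D3(BJ)/def2-SVP in the gas phase. The blind forecast of 14.0 kcal/mol for the barrier in electronic energy above the separated molecules at ωB97M-V/def2-TZVP//B3LYP-D3(BJ)/def2-SVP in the gas phase came out 3.1 kcal/mol too low. Across the whole step the calculation finds a reaction energy in electronic energy between the separate, relaxed molecules of the two sides at ωB97M-V/def2-TZVP//B3LYP-D3(BJ)/def2-SVP in the gas phase that comes to -45.1 kcal/mol. On the energy of reaction: the blind forecast of -30.0 kcal/mol for the reaction energy in electronic energy between the separate, relaxed molecules of the two sides at ωB97M-V/def2-TZVP//B3LYP-D3(BJ)/def2-SVP in the gas phase came out 15.1 kcal/mol too high.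

Same saddle point, other kinds of energy. Zero-point energy comes next: going from electronic energy to electronic energy with zero-point energy at B3LYP-D3(BJ)/def2-SVP in the gas phase raises the barrier, counted from the separated molecules, by 1.5 kcal/mol. The enthalpy of activation is the enthalpy of the transition state minus that of the reactants, thermal terms included. Here going from electronic energy to enthalpy at B3LYP-D3(BJ)/def2-SVP in the gas phase moves the barrier, counted from the separated molecules, by 0.8 kcal/mol, which counts as about the same. Then free energy: going from electronic energy to free energy (harmonic, 1 atm) at B3LYP-D3(BJ)/def2-SVP in the gas phase raises the barrier, counted from the separated molecules, by 14.7 kcal/mol. With the low modes treated after Grimme, going from electronic energy to free energy (low modes after Grimme, 1 atm) at B3LYP-D3(BJ)/def2-SVP in the gas phase raises the barrier, counted from the separated molecules, by 15.3 kcal/mol. Changing the standard state as well leaves a barrier of 30.5 kcal/mol in free energy (low modes after Grimme, 1 M) above the separated molecules at ωB97M-V/def2-TZVP//B3LYP-D3(BJ)/def2-SVP in the gas phase.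

Now I keep the geometries and change the level. With the saddle point and the minima on both sides kept as optimised at B3LYP-D3(BJ)/def2-SVP, the barrier in electronic energy above the separated molecules in the gas phase comes to 10.7 kcal/mol at B3LYP-D3(BJ)/def2-SVP, 16.3 kcal/mol at M06-2X/def2-TZVP, 15.8 kcal/mol at ωB97X-D/6-311+G(d,p), 17.6 kcal/mol at ωB97X-D/def2-TZVP and 17.1 kcal/mol at ωB97M-V/def2-TZVP. Against the geometry's own level I note one shift: set against B3LYP-D3(BJ)/def2-SVP, ωB97X-D/def2-TZVP//B3LYP-D3(BJ)/def2-SVP raises the barrier, counted from the separated molecules, by 6.9 kcal/mol, both in electronic energy in the gas phase.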